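`C[C:4](c1ccccc1)=[N+:6]=[N-:9].N#C[C:8]#[CH:1]>>C[C@@:4]1(c2ccccc2)[N:6]=[N:9][C:8](C#N)=[CH:1]1`

`CC(=O)[C:4](C)=[N+:6]=[N-:9].N#C[C:8]#[CH:1]>>CC(=O)[C@@:4]1(C)[N:6]=[N:9][C:8](C#N)=[CH:1]1`

As drawn, from left to right, either reaction is a 1,3-dipolar cycloaddition of a diazo compound to an alkyne.

The alkyne is the same in both reactions: C1 is its bare end with one hydrogen, and C8 is the carbon holding the cyano group. The reacting unit of the other partner is the same too: a diazo group, with C4 double-bonded to N6 and N6 double-bonded to N9, a positive charge drawn on N6 and a negative one on N9. C4 also holds a methyl group in both. In the phenyl member, the other group on C4 is a phenyl ring; in the acetyl member, it is an acetyl group, joined through its carbonyl carbon. That is the one change, and it stands directly on C4, an atom that takes on a new bond. In both reactions two bonds form, C4-C1 and N9-C8, and none breaks as drawn. C4-N6 drops to a single bond. C1-C8 is a triple bond in the alkyne and a double bond in the ring. Each product is a five-membered ring of C4, N6, N9, C8 and C1, with a double bond between the two nitrogens. The cyano group stays on C8 and the hydrogen stays on C1. C4 now holds four different groups: the methyl, the phenyl or acetyl group, N6 and C1.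

Gaps of 1.0 kcal/mol or less are left uncalled; the numbers compared are electronic energies in the gas phase; no structure is optimised anew for either level: the geometries are those of B3LYP-D3(BJ)/def2-SVP; the zero of both barriers is the separated molecules.

The phenyl member comes to a barrier of 13.8 kcal/mol at B3LYP/def2-SVP, the acetyl member to one of 16.4 kcal/mol; the gap is 2.6 kcal/mol, and the lower barrier is the phenyl member's.

The barriers at B3LYP-D3(BJ)/def2-SVP are 6.9 kcal/mol for the phenyl member and 9.7 kcal/mol for the acetyl member, a gap of 2.8 kcal/mol with the phenyl member as the lower.

Going from B3LYP/def2-SVP to B3LYP-D3(BJ)/def2-SVP, the barrier of the phenyl member moves by -6.9 kcal/mol, that of the acetyl member by -6.7 kcal/mol; with its sign, as the acetyl member's barrier less the phenyl member's, the gap reads +2.6 kcal/mol and then +2.8 kcal/mol: a move of 0.2 kcal/mol.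

For the 327 pairs counted in this class, which 313 reactions make up, by size, the median move is 6.9 kcal/mol for a barrier and 0.7 kcal/mol for a gap, and eight gaps of ten move by 1.8 kcal/mol or less; among the 238 pairs with a called gap at B3LYP/def2-SVP the order is the same at B3LYP-D3(BJ)/def2-SVP for 184, the other way round for 11 and too close to call for 43; the count holds this pair too.

Turning to a further pair of the class, the estimate of the gap at B3LYP-D3(BJ)/def2-SVP is the gap at B3LYP/def2-SVP, to within 1.8 kcal/mol in eight cases of ten; a single barrier is another matter: its median move, 6.9 kcal/mol, is at least twice the gap's, 0.7 kcal/mol; the 1.8 kcal/mol comes from the spread of the gaps' moves and holds nothing of the error of either level.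

This pair's own move of the gap, 0.2 kcal/mol, lies within the 1.8 kcal/mol of eight in ten; the pair's order holds: the phenyl member has the lower barrier at B3LYP/def2-SVP and at B3LYP-D3(BJ)/def2-SVP.

How often such an estimate holds was counted on some computed cases of the class; for further cases it may hold less often.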